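`COC(=O)[C:6]1=[C:7](C(F)F)[CH2:9][C:8](=[O:5])[CH2:2]1`

How do I read this ring ketone giving up carbon monoxide, and what can I carry over to a further step of its kind?

Start with the groups around the reacting atoms, as drawn. C8 is the ketone carbon and bears O5, and its two ring neighbours, C2 and C9, are methylene carbons. C2 is bonded to C6, which bears the methyl ester group, and C9 is bonded to C7, which bears the difluoromethyl group. The whole reaction is drawn as `COC(=O)[C:6]1=[C:7](C(F)F)[CH2:9][C:8](=[O:5])[CH2:2]1>>COC(=O)[C:6]([C:7](C(F)F)=[CH2:9])=[CH2:2].[C-:8]#[O+:5]`. As drawn, from left to right, this step is a cheletropic loss of carbon monoxide from a cyclic ketone to a diene.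

On the left stands one molecule, `COC(=O)[C:6]1=[C:7](C(F)F)[CH2:9][C:8](=[O:5])[CH2:2]1`, with a five-membered ring. On the right stand two molecules: the open-chain diene `[CH2:2]=[C:6]([C:7](=[CH2:9])C(F)F)C(=O)OC` and carbon monoxide `[C-:8]#[O+:5]`. C9-C8 and C2-C8 break, and these are the two bonds that hold C8 in the ring. No new bond joins atoms that were apart. C9-C7 rises to a double bond, C6-C2 rises to a double bond, and C7-C6 drops to a single bond. C2 and C9 are the two terminal carbons of the diene. C8-O5, double on the left, is drawn triple on the right, with a formal negative charge on C8 and a formal positive charge on O5.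

Both levels are run on one set of geometries, from B3LYP-D3(BJ)/def2-SVP; all energies are electronic energies in the gas phase; a reaction energy is the difference between the separate, relaxed molecules of the two sides. This step's reaction energy is 33.7 kcal/mol at B3LYP-D3(BJ)/def2-SVP and 27.2 kcal/mol at ωB97M-V/def2-TZVP: a shift of -6.5 kcal/mol. In this class, with 454 steps counted, the shift has a median of -4.6 kcal/mol, eight of ten from -6.5 kcal/mol to -3.4 kcal/mol; this step is among those counted and lies at the lower end of that span. For a further step of this class, take 4.6 kcal/mol off the value at B3LYP-D3(BJ)/def2-SVP, and the result estimates that step's reaction energy at ωB97M-V/def2-TZVP, give or take 1.9 kcal/mol (how far that span reaches from its median); that margin is on the change of level alone. Worked on this step, 33.7 kcal/mol less 4.6 kcal/mol makes 29.1 kcal/mol, against 27.2 kcal/mol at ωB97M-V/def2-TZVP; the two values lie 1.9 kcal/mol apart, inside the margin.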